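The forecaster had the drawn structures and the list of bonds that change, and it had no number of the calculation. What does the drawing offer? The step as drawn is `O=[S@@:5]1[O:7][CH2:4][CH:2]=[CH:9][C@@H:1]1c1ccoc1>>O=[S:5]=[O:7].c1cc(/[CH:1]=[CH:9]/[CH:2]=[CH2:4])co1`. The step drawn here, read from left to right, is a retro-hetero-Diels-Alder loss of sulfur dioxide from a sultine to a diene. The sulfur-bearing ring of the reactant holds six atoms: S5, O7, C4, C2, C9 and C1. The furyl group sits on C1. In the drawing C1-S5 and C4-O7 break, C9-C2 drops to a single bond, and C1-C9, C2-C4 and O7-S5 each rise to a double bond.

What could be argued from this alone? The forecaster reasoned that the ring was weak and that its carbon-sulfur bond was long and polar. It expected a stabilized conjugated diene and a very stable small molecule as the products. The forecaster inferred its barrier from those two points. The forecaster reasoned that the furyl group on C1 would conjugate with the forming diene. That should leave C1-S5 the more stretched bond at the transition state. The C4-O7 bond at its plain methylene carbon should stay the shorter. The forecaster reasoned that the reaction would be close to thermoneutral in enthalpy, so the transition state should be central.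

What has to be known first is whether the path has a true saddle point. The optimised transition state carries a single imaginary frequency of 432i cm-1. Along the path the bonds change in one stage. Which motion does that frequency describe? Of the stretching of the two breaking bonds in the imaginary mode, C1-S5 makes up 14%, and of the stretching of the two breaking bonds in the imaginary mode, C4-O7 makes up 86%.

How far does the carbon-sulfur bond stretch? The path starts from a C1-S5 distance of 1.90 Å at the reactant end of the path, and the saddle point has a C1-S5 distance of 2.37 Å at the transition state. The forecast of 2.55 Å for C1-S5 is 0.18 Å longer than the calculated value.

The same question goes to the carbon-oxygen bond. The path starts from a C4-O7 distance of 1.43 Å at the reactant end of the path, and the saddle point has a C4-O7 distance of 1.89 Å at the transition state. The forecast of 2.10 Å for C4-O7 is 0.21 Å longer than the calculated value.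

Distances alone leave the bonding open. The next measure is bond order, and bond orders are Wiberg bond orders in the IAO basis and charges are IAO charges, at B3LYP-D3(BJ)/def2-SVP. The two breaking bonds appear as C1-S5 with a bond order of 0.35 at the transition state and C4-O7 with a bond order of 0.46. The carbon chain of the diene has C1-C9 with a bond order of 1.34, C2-C4 with a bond order of 1.36 and C9-C2 with a bond order of 1.48. At the sulfur end stands O7-S5 with a bond order of 1.08. How far has each breaking bond come? Here C1-S5 has made 58% of its change in bond order, and C4-O7 has made 52% of its change in bond order. The two breaking bonds have made 55% of their change in bond order on average. The calculation assigns the structure a synchronicity of 0.94 at the transition state. Where on the path does the saddle point lie? The blind forecast that the transition state would be central holds: the saddle point is central.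

What remains is the height of the climb, and a height needs its terms stated. The level is PBE0-D3(BJ)/def2-TZVP//B3LYP-D3(BJ)/def2-SVP in the gas phase and the energies are given in enthalpy, unless something else is named; a barrier is counted from the minimum at the reactant end of the path. The step as a whole comes to a reaction energy of 4.9 kcal/mol in enthalpy between the minima at the two ends of the path at PBE0-D3(BJ)/def2-TZVP//B3LYP-D3(BJ)/def2-SVP in the gas phase. What does a continuum medium do to the climb? Going from the gas phase to the SMD (solvation model based on density) continuum model of acetonitrile at B3LYP-D3(BJ)/def2-SVP, in electronic energy, lowers the barrier, counted from the reactant at its lowest located minimum, by 1.1 kcal/mol. For the other medium, going from the gas phase to the SMD (solvation model based on density) continuum model of toluene at B3LYP-D3(BJ)/def2-SVP, in electronic energy, moves the barrier, counted from the reactant at its lowest located minimum, by 0.5 kcal/mol, which counts as about the same. How much depends on the method? Keeping the structures of the saddle point and of the minima on both sides as B3LYP-D3(BJ)/def2-SVP gave them, the barrier in enthalpy above the minimum at the reactant end of the path in the gas phase is 17.1 kcal/mol at B3LYP-D3(BJ)/def2-SVP, 24.5 kcal/mol at M06-2X/6-311+G(d,p), 26.4 kcal/mol at M06-2X/6-31G(d), 22.5 kcal/mol at M06-2X/def2-TZVP and 18.4 kcal/mol at PBE0-D3(BJ)/def2-TZVP. The blind forecast of 19.0 kcal/mol for the barrier in enthalpy above the minimum at the reactant end of the path at PBE0-D3(BJ)/def2-TZVP//B3LYP-D3(BJ)/def2-SVP in the gas phase lies 0.6 kcal/mol over the calculated value and counts as a hit.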